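`N[C:5](CC[CH:2]=[CH2:8])([C:1](=O)O)[NH2:4]`

In the reactant, C5 carries two amino groups, one of them built on N4 with its hydrogen H4, and also the carboxyl carbon C1. Two methylene groups link C5 to the alkene carbon C2, which is doubly bonded to the terminal carbon C8. The reaction as drawn is `N[C:5](CC[CH:2]=[CH2:8])([C:1](=O)O)[NH2:4]>>[H]/[N:4]=[C:5](\N)CC[CH:2]([C:1](=O)O)[CH3:8]`. Two bonds form, C8-H4 and C2-C1, and two break, N4-H4 and C1-C5. The C2-C8 bond drops to a single bond, and the C5-N4 bond rises to a double bond. At the transition state the reacting atoms form a ring of six atoms.

The forecaster reasoned that moving the carboxyl carbon from C5 to C2 would be costly. The forecaster judged C8 weakly basic and expected a costly break of N4-H4. Both costs should go into the barrier. The forecaster reasoned that H4 would leave N4 as a proton toward C8. Positive charge should then build at C2 while N4 should push toward C5 and weaken C1-C5. The forecaster concluded that N4-H4 would change before C2-C1 and that C2-C1 would form after the transition state. That asynchrony should give a path in two stages through one saddle. The forecaster reasoned that the migration of the carboxyl carbon would be incomplete at the saddle, so the transition state should be late.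

What follows is electronic energy at B3LYP-D3(BJ)/def2-SVP in the gas phase wherever nothing else is named, with each barrier counted from the minimum at the reactant end of the path. The bond orders are of Wiberg's kind, in the IAO basis. For C1 and its partners C2 and C5, the calculation finds that at 49% of the stretch of the path in which the bonds change the electronic energy at B3LYP-D3(BJ)/def2-SVP in the gas phase is 50.3 kcal/mol above the minimum at the reactant end of the path, with C8-H4 at 1.89 Å (bond order 0.09), C2-C1 at 1.86 Å (0.50), N4-H4 at 1.05 Å (0.81), C1-C5 at 2.08 Å (0.37). Where does the transition state lie? The transition state lies at 53% of the stretch of the path in which the bonds change. The climb to this saddle point comes out as a 61.1 kcal/mol barrier in electronic energy above the minimum at the reactant end of the path at ωB97M-V/def2-TZVP//B3LYP-D3(BJ)/def2-SVP in the gas phase. Beside it stands a 50.6 kcal/mol barrier in electronic energy above the minimum at the reactant end of the path at B3LYP-D3(BJ)/def2-SVP in the gas phase. The blind forecast of 52.0 kcal/mol for the barrier in electronic energy above the minimum at the reactant end of the path at B3LYP-D3(BJ)/def2-SVP in the gas phase lies 1.4 kcal/mol over the calculated value and counts as a hit. On the position of the transition state, the blind forecast that the transition state would be late does not hold: judged by how far the bond changes have come at the transition state, 38% on average (under 40% early, over 60% late), the transition state is early; the per cent of the stretch says where it lies on the way, which is another measure.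

Do the bonds change together or one after the other? C2-C1 reaches half of its change at 47% of the stretch of the path in which the bonds change, and N4-H4 reaches half of its change at 75% of that stretch. The blind forecast that C2-C1 would form after the transition state does not hold: that bond is already half formed shortly before the saddle. Concerning the sequence, the blind forecast that N4-H4 would change before C2-C1 along the path does not hold: along the path N4-H4 lags behind C2-C1. Along the path N4-H4 and C8-H4 change together. The blind forecast that the path would run in two stages does not hold: the path runs in one stage. For H4 and its partners N4 and C8, the computed path shows that at 76% of the stretch of the path in which the bonds change the electronic energy at B3LYP-D3(BJ)/def2-SVP in the gas phase is 38.1 kcal/mol above the minimum at the reactant end of the path, with C8-H4 at 1.49 Å (bond order 0.47), C2-C1 at 1.68 Å (0.83), N4-H4 at 1.28 Å (0.44), C1-C5 at 2.30 Å (0.10). At 76% of that stretch the path is not yet at its end: the energy there lies 64.5 kcal/mol above the minimum at the product end of the path. The step has a reaction energy in electronic energy between the minima at the two ends of the path at B3LYP-D3(BJ)/def2-SVP in the gas phase that comes to -26.4 kcal/mol.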